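Let us begin with what we can read straight off the board. On the left we draw `CC[C:3]#[N+:8][CH2-:4]`, which we will call the ethyl compound: C3 carries an ethyl group, N8 stands beside it, and beyond N8 sits C4, a bare methylene end. Beside it we draw `C/[CH:7]=[CH:9]\[N+](=O)[O-]`, the nitro compound: C7 carries a methyl group, C9 carries the nitro group, and each of these two carbons has one hydrogen. So the reacting ends are C3 and C4 on one molecule and C7 and C9 on the other, and we see two ways of pairing them.

Here is one pairing: `CC[C:3]#[N+:8][CH2-:4].C/[CH:7]=[CH:9]\[N+](=O)[O-]>>CC[C:3]1=[N:8][CH2:4][C@H:7](C)[C@@H:9]1[N+](=O)[O-]`. C3-C9 forms and C4-C7 forms, C3-N8 drops to a double bond, and C9-C7 drops to a single bond. This is the nitro-bearing carbon at substituted carbon path: the nitro group ends up on the ring carbon next to C3, which holds the ethyl group, and the methyl group stands on the ring carbon next to C4. Here is the other pairing: `CC[C:3]#[N+:8][CH2-:4].C/[CH:7]=[CH:9]\[N+](=O)[O-]>>CC[C:3]1=[N:8][CH2:4][C@H:9]([N+](=O)[O-])[C@@H:7]1C`. C3-C7 forms and C4-C9 forms, C3-N8 drops to a double bond, and C7-C9 drops to a single bond. This is the nitro-bearing carbon at unsubstituted carbon path: now the methyl group stands next to C3 and the nitro group next to C4. Both products are drawn with a five-membered ring.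

The forecaster reasoned that C3 would be the nucleophilic end of the ethyl compound, with the large orbital coefficient. It reasoned that the nitro group would place the large coefficient of the empty orbital on C7 and the small one on C9. The forecaster argued that matching large to large would join C3 to C7 and C4 to C9. The forecaster expected that the nitro-bearing carbon at unsubstituted carbon path would have the lower barrier.

Unless the sentence names something else, read every energy as electronic energy at ωB97M-V/def2-TZVP on geometries from B3LYP-D3(BJ)/def2-SVP in the gas phase and every barrier as measured from the separated molecules. The blind forecast that the nitro-bearing carbon at unsubstituted carbon path would have the lower barrier does not hold: the barrier in electronic energy above the separated molecules at ωB97M-V/def2-TZVP//B3LYP-D3(BJ)/def2-SVP in the gas phase on the nitro-bearing carbon at substituted carbon path, -0.8 kcal/mol, and that on the nitro-bearing carbon at unsubstituted carbon path, -1.6 kcal/mol, are about the same. Set side by side, the barrier in electronic energy above the separated molecules at ωB97M-V/def2-TZVP//B3LYP-D3(BJ)/def2-SVP in the gas phase of the nitro-bearing carbon at unsubstituted carbon path and that of the nitro-bearing carbon at substituted carbon path lie 0.8 kcal/mol apart, which counts as about the same. The nitro-bearing carbon at unsubstituted carbon path and the nitro-bearing carbon at substituted carbon path lie too close to name a winner.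

Now we turn to the transition states and the two new ring bonds on each path. By bond order is meant the Wiberg bond order in the IAO basis, at B3LYP-D3(BJ)/def2-SVP. C3-C9 stands at 13% of its change in bond order at the transition state of the nitro-bearing carbon at substituted carbon path, and C4-C7 stands at 24% of its change in bond order. Turning to the other pairing, C3-C7 stands at 24% of its change in bond order at the transition state of the nitro-bearing carbon at unsubstituted carbon path, and C4-C9 stands at 12% of its change in bond order. Stepping back from the single bonds, the transition state is early in both paths. The two paths are about the same in the mean share of their change in bond order that the two forming bonds have made and the synchronicity, all at the transition state.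

The products are the next thing we put on the board. The reaction energy in electronic energy between the separate, relaxed molecules of the two sides at ωB97M-V/def2-TZVP//B3LYP-D3(BJ)/def2-SVP in the gas phase on the nitro-bearing carbon at unsubstituted carbon path, -80.8 kcal/mol, is lower than that on the nitro-bearing carbon at substituted carbon path, -79.7 kcal/mol. One more pair of barriers stays for us to write down: the barrier in electronic energy above the separated molecules at B3LYP-D3(BJ)/def2-SVP in the gas phase on the nitro-bearing carbon at substituted carbon path, -4.6 kcal/mol, and that on the nitro-bearing carbon at unsubstituted carbon path, -4.8 kcal/mol, are about the same.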